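What barrier does the step `[CH:8]#[N+:2][NH-:1].CCC(=O)/[CH:7]=[CH:5]\C>>CCC(=O)[C@H:7]1[CH:8]=[N:2][NH:1][C@H:5]1C` have, and where does it lead?

In the second molecule, C7 bears a ketone carbonyl group with an ethyl group beyond it, C5 bears a methyl group, and the two carbons are joined by a cis double bond. In the first molecule, C8 carries one hydrogen and is drawn triple-bonded to N2, which has a formal positive charge, while N1 carries one hydrogen and a formal negative charge. C8-C7 forms and N1-C5 forms, so the product has a five-membered ring of C7, C8, N2, N1 and C5. C7-C5 drops to a single bond, and C8-N2 is drawn double on the product side.

As drawn, from left to right, this step is a 1,3-dipolar cycloaddition of a nitrile imine to an alkene.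

From the structures one would expect the ketone to lower the acceptor orbital of the alkene and to bring the barrier below that of a plain disubstituted alkene. The cis arrangement of the methyl and acyl groups should add a distortion cost, since both would have to bend out of plane together. The ring closure should release energy because two strong sigma bonds would replace two pi bonds and the dipole would lose its charge separation. Against that, the loss of the enone conjugation should cost some energy.

Now the energies. The setting, unless another is named: electronic energy, ωB97M-V/def2-TZVP//B3LYP-D3(BJ)/def2-SVP, the gas phase, with a barrier measured from the separated molecules.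

The calculation gives a 5.4 kcal/mol barrier above the separated molecules, in electronic energy at ωB97M-V/def2-TZVP//B3LYP-D3(BJ)/def2-SVP in the gas phase. The blind forecast of 12.0 kcal/mol for the barrier in electronic energy above the separated molecules at ωB97M-V/def2-TZVP//B3LYP-D3(BJ)/def2-SVP in the gas phase lies 6.6 kcal/mol over the calculated value.

Across levels, the barrier in electronic energy above the separated molecules in the gas phase, always with the saddle point and the minima on both sides as optimised at B3LYP-D3(BJ)/def2-SVP, comes to 2.3 kcal/mol at B3LYP-D3(BJ)/def2-SVP, 8.2 kcal/mol at B3LYP/6-31G(d), 5.5 kcal/mol at ωB97X-D/6-311+G(d,p) and 5.4 kcal/mol at ωB97M-V/def2-TZVP. Set against B3LYP-D3(BJ)/def2-SVP, B3LYP/6-31G(d)//B3LYP-D3(BJ)/def2-SVP raises the barrier, counted from the separated molecules, by 5.9 kcal/mol; both barriers are in electronic energy in the gas phase. Likewise, set against B3LYP-D3(BJ)/def2-SVP, ωB97X-D/6-311+G(d,p)//B3LYP-D3(BJ)/def2-SVP raises the barrier, counted from the separated molecules, by 3.2 kcal/mol; both barriers are in electronic energy in the gas phase.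

Where the step leads is the remaining question. The path ends with a -59.1 kcal/mol reaction energy between the minima at the two ends of the path, in electronic energy at ωB97M-V/def2-TZVP//B3LYP-D3(BJ)/def2-SVP in the gas phase. The step also shows a -49.7 kcal/mol reaction energy between the minima at the two ends of the path, in electronic energy at B3LYP-D3(BJ)/def2-SVP in the gas phase. The ring closure comes with a -67.1 kcal/mol reaction energy between the separate, relaxed molecules of the two sides, in electronic energy at ωB97M-V/def2-TZVP//B3LYP-D3(BJ)/def2-SVP in the gas phase. The blind forecast of -50.0 kcal/mol for the reaction energy in electronic energy between the separate, relaxed molecules of the two sides at ωB97M-V/def2-TZVP//B3LYP-D3(BJ)/def2-SVP in the gas phase lies 17.1 kcal/mol over the calculated value.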